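Notes on this step, structures first: `O=[C:2]=[C:9](Cl)Cl.Clc1cccc(C[C:8]#[CH:7])c1>>O=[C:2]1[C:9](Cl)(Cl)[C:8](Cc2cccc(Cl)c2)=[CH:7]1`. On the left, C2 carries the oxygen and is double-bonded to C9, and C9 carries two chlorines. In the other molecule, C7 is the alkyne end with its one hydrogen, while C8 bears a methylene group leading to a benzene ring with a chlorine in the meta position. That ring is drawn alike on both sides, and so is the carbon-oxygen double bond. Reading the labels across, C9 with its two chlorines meets C8, the carbon next to the methylene group, and C2 meets C7, the carbon with the hydrogen. Two bonds form: C9-C8 and C2-C7. C9-C2 drops to a single bond. C7-C8 is drawn triple on the left and double on the right. On the right, C2, C9, C8 and C7 make a four-membered ring, with the carbonyl at C2, both chlorines on C9, the methylene group on C8 and the hydrogen on C7. The step drawn here, read from left to right, is a [2+2] cycloaddition of a ketene with an alkyne to a cyclobutenone.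

The saddle point and the minima on both sides were optimised at B3LYP-D3(BJ)/def2-SVP, and every other level here is a single point on those geometries. Open points for later me: how high is the barrier at the level of the geometries, what does it come to at each single-point level, and what is the reaction energy at each? Convention for these notes: energies are given in electronic energy at B3LYP-D3(BJ)/def2-SVP in the gas phase and a barrier is counted from the separated molecules, unless something else is named.

Start at home. The calculation gives a barrier that comes to 7.4 kcal/mol in electronic energy above the separated molecules at B3LYP-D3(BJ)/def2-SVP in the gas phase. The step as a whole comes with a reaction energy of -60.8 kcal/mol in electronic energy between the separate, relaxed molecules of the two sides at B3LYP-D3(BJ)/def2-SVP in the gas phase.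

Now the single point with the dispersion term removed and the basis set unchanged. Here the step shows a barrier that comes to 15.9 kcal/mol in electronic energy above the separated molecules at B3LYP/def2-SVP//B3LYP-D3(BJ)/def2-SVP in the gas phase. Its two ends are separated by a reaction energy of -51.9 kcal/mol in electronic energy between the separate, relaxed molecules of the two sides at B3LYP/def2-SVP//B3LYP-D3(BJ)/def2-SVP in the gas phase. The dispersion term gets its own line: at B3LYP-D3(BJ)/def2-SVP, in electronic energy, the D3(BJ) dispersion term lowers the barrier, counted from the separated molecules, by 8.5 kcal/mol.

The other three single points share one basis set, so I take them one name at a time. Begin with PBE0-D3(BJ)/def2-TZVP. On those geometries the step has a barrier that comes to 7.6 kcal/mol in electronic energy above the separated molecules at PBE0-D3(BJ)/def2-TZVP//B3LYP-D3(BJ)/def2-SVP in the gas phase. Beside it stands a reaction energy of -62.0 kcal/mol in electronic energy between the separate, relaxed molecules of the two sides at PBE0-D3(BJ)/def2-TZVP//B3LYP-D3(BJ)/def2-SVP in the gas phase. Against home, in electronic energy in the gas phase, the change from B3LYP-D3(BJ)/def2-SVP to PBE0-D3(BJ)/def2-TZVP//B3LYP-D3(BJ)/def2-SVP moves the barrier, counted from the separated molecules, by 0.2 kcal/mol: the two values count as about the same.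

Next name on my list: M06-2X/def2-TZVP. This single point yields a barrier that comes to 14.3 kcal/mol in electronic energy above the separated molecules at M06-2X/def2-TZVP//B3LYP-D3(BJ)/def2-SVP in the gas phase. For the whole step it yields a reaction energy of -52.9 kcal/mol in electronic energy between the separate, relaxed molecules of the two sides at M06-2X/def2-TZVP//B3LYP-D3(BJ)/def2-SVP in the gas phase. Against home, in electronic energy in the gas phase, the change from B3LYP-D3(BJ)/def2-SVP to M06-2X/def2-TZVP//B3LYP-D3(BJ)/def2-SVP raises the barrier, counted from the separated molecules, by 6.9 kcal/mol.

Final name: ωB97X-D/def2-TZVP. The computed values are a barrier that comes to 14.5 kcal/mol in electronic energy above the separated molecules at ωB97X-D/def2-TZVP//B3LYP-D3(BJ)/def2-SVP in the gas phase and a reaction energy of -56.9 kcal/mol in electronic energy between the separate, relaxed molecules of the two sides at ωB97X-D/def2-TZVP//B3LYP-D3(BJ)/def2-SVP in the gas phase. Against home, in electronic energy in the gas phase, the change from B3LYP-D3(BJ)/def2-SVP to ωB97X-D/def2-TZVP//B3LYP-D3(BJ)/def2-SVP raises the barrier, counted from the separated molecules, by 7.1 kcal/mol.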